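`C1(CCNCC1)[N:9](Cc1cc(c(Br)cc1)Cl)[C@H]1C[C@@H](c2ccc(Cl)cc2)C1.[CH3:2][Br:1]`

The bonds at stake are N9-C2 and C2-Br1, in `C1(CCNCC1)[N:9](Cc1cc(c(Br)cc1)Cl)[C@H]1C[C@@H](c2ccc(Cl)cc2)C1.[CH3:2][Br:1]>>Clc1ccc([C@H]2C[C@@H]([N@@+:9](Cc3ccc(Br)c(Cl)c3)(C3CCNCC3)[CH3:2])C2)cc1.[Br-:1]`. N9-C2 forms and C2-Br1 breaks. What happens here is a halide displacement at carbon by a tertiary amine. In the substrate N9 carries three carbon substituents; in the product it carries a fourth, C2, and a formal positive charge, and Br1 stands alone as bromide.

A sceptic wants to know what one quoted figure for the barrier of this step is worth. What kind of energy does it use? From what zero is it counted? Those two things have to be known before any figure means anything. The convention comes next: energies are gas-phase electronic energy, counted from the separate molecules, unless noted. A neural network potential named OrbMol v2 supplied both energies and geometries. In the calculation the saddle point of this step has a barrier of 26.3 kcal/mol, in electronic energy, above the separated molecules. One starting conformer stands behind the barrier.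

Is that the figure to carry forward? What does a change in the kind of energy do to the barrier? Free energy (298 K, 1 atm, low modes treated after Grimme) instead of electronic energy lifts the barrier measured from the isolated molecules by 14.8 kcal/mol. In that treatment each vibration's share of disorder lies between that of a plain oscillator and that of a free rotor, the softer vibrations lying closer to the rotor, while the other thermal terms stay those of the plain oscillator. The step then has a barrier of 41.1 kcal/mol, in free energy, above the isolated molecules.

One question remains: where does the count begin? Two partners allow two answers: the molecules apart, or the two of them held in the one minimum that they form. From the complex of the two partners the electronic barrier is 5.5 kcal/mol higher than from the separate molecules. The saddle point then carries a barrier of 31.8 kcal/mol, in electronic energy, above the complex of both partners. Its free-energy counterpart is a barrier of 34.6 kcal/mol, in free energy, above the complex of the two partners. The potential mimics ωB97M-V/def2-TZVPD.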